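Take the groups at the reacting carbon as you find them in the drawing: `CN(C)C(=O)C[C@:9]1([N:7](C)C)[N:5]=[N:4]1>>CN(C)C(=O)C[C:9][N:7](C)C.[N:5]#[N:4]`. As drawn, from left to right, this step is a loss of dinitrogen from a diazirine to a carbene. What sits on C9, beyond the ring? You see a dimethylamino group, joined through N7, and a methylene group carrying a dimethylamide group. And what sits on the two ring nitrogens? Nothing: N5 and N4 bear no substituent at all. What is the molecule on the left? It is `CN(C)C(=O)C[C:9]1([N:7](C)C)[N:5]=[N:4]1`, one neutral molecule, and its three-membered ring holds one carbon and two nitrogens. What stands on the right? You count two molecules, `C[N:7](C)[C:9]CC(=O)N(C)C` and `[N:5]#[N:4]`. One is the carbene, with C9 as its carbene carbon and no formal charge on it. The other is dinitrogen, made of N5 and N4 alone. Which bonds are gone? C9-N5 breaks and C9-N4 breaks, in the same step, and with them the ring is gone. Which bonds are new? Between atoms that are unbonded on the left, the drawing has no new bond on the right. Now look at N5-N4: you find a double bond on the left and a triple bond on the right.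

In this class one molecule becomes two; each reaction energy is the difference between the separate, relaxed molecules of the two sides: what the product side has, less what the reactant side has; the geometries, the harmonic frequencies and the energies all come from one level, B3LYP-D3(BJ)/def2-SVP in the gas phase. This step's reaction energy: -16.8 kcal/mol in electronic energy, -19.4 kcal/mol with zero-point energy; the correction is -2.6 kcal/mol. Splitting one molecule into two turns some vibrations into free motion; each vibration holds zero-point energy even at absolute zero, and the product side carries less of that energy. Whatever the class, over 8,144 computed steps in which one molecule becomes two, the largest with 24 non-hydrogen atoms, the median of the corrections is -3.8 kcal/mol and four in five fall between -5.0 kcal/mol and -2.4 kcal/mol; for a step whose class is not counted, that gives: electronic reaction energy less 3.8 kcal/mol, margin 1.4 kcal/mol. Narrowed to this class (107 counted steps) the median correction is -4.1 kcal/mol and four in five fall between -4.4 kcal/mol and -3.2 kcal/mol; this step lies over that range. For a further step of the class: take 4.1 kcal/mol off its electronic reaction energy to obtain the one with zero-point energy; margin 0.9 kcal/mol, that range's farthest reach from its median; both margins are on the correction between the two kinds of energy, neither on the level's own error. On this step, by the count of molecules alone, -16.8 kcal/mol less 3.8 kcal/mol gives -20.6 kcal/mol, 1.2 kcal/mol from the computed -19.4 kcal/mol: inside the count's margin of 1.4 kcal/mol. The class's rule, worked likewise: -16.8 kcal/mol less 4.1 kcal/mol gives -20.9 kcal/mol, 1.5 kcal/mol from the computed -19.4 kcal/mol, outside the class's margin of 0.9 kcal/mol; here the coarser rule comes nearer. On the same geometries the more reliable ωB97M-V/def2-TZVP gives this step an electronic reaction energy of -22.7 kcal/mol.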